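`C/[CH:5]=[CH:2]/[NH:3][CH:6]=O`

C6-C5 has to be made and N3-C6 has to be broken in this step: `C/[CH:5]=[CH:2]/[NH:3][CH:6]=O>>[H]/[N:3]=[CH:2]\[CH:5](C)[CH:6]=O`. Steps of two public data sets, computed anew, with the same pattern of forming, breaking and order-changing bonds between the same elements make up its class. What are you looking at on the left? A secondary formamide. N3 carries one hydrogen, the formyl carbon C6 and the alkene carbon C2, so the nitrogen of the amide is also the nitrogen of an enamine. C6 bears its doubly bonded oxygen and one hydrogen. C2 bears one hydrogen and is doubly bonded to C5. C5 bears one hydrogen and the methyl group, and as drawn the methyl group and N3 stand trans across that double bond. Which atom does the formyl group leave, and which does it reach? It leaves N3 and arrives at C5, the far end of the chain N3, C2, C5. C6 changes its partner from nitrogen to carbon and keeps its oxygen and its hydrogen. What happens to the bonds of the chain? C2-C5 drops to a single bond and N3-C2 rises to a double bond. Does any hydrogen change its atom? None does, as drawn. Where does that leave you on the right? With an aldehyde and an imine in one molecule. The new bond C6-C5 places the formyl group on C5, which now bears a hydrogen, the methyl group, C2 and C6, and N3 now bears its hydrogen and a double bond to C2. Which atoms take part at the saddle point? N3, C2, C5 and C6: at the transition state these reacting atoms form a ring of four atoms. The geometries come from B3LYP-D3(BJ)/def2-SVP; the barriers, electronic energies in the gas phase, count from the minimum at the reactant end of the path. At B3LYP/def2-SVP this step's barrier is 75.5 kcal/mol, at B3LYP-D3(BJ)/def2-SVP 74.7 kcal/mol: a move by -0.8 kcal/mol. In its class, 196 steps computed alike, the same change comes to -0.1 kcal/mol in the median and to between -1.3 kcal/mol and +0.7 kcal/mol in eight of ten: this step lies inside that span. Between B3LYP/def2-SVP and B3LYP-D3(BJ)/def2-SVP the class's median move is small, -0.1 kcal/mol: on a next step of this class computed alike it is the allowance that counts: 1.2 kcal/mol around the barrier at B3LYP/def2-SVP with the median added, as in eight of ten or more of these steps. For this step the sum is 75.4 kcal/mol and the barrier at B3LYP-D3(BJ)/def2-SVP 74.7 kcal/mol: 0.7 kcal/mol apart, within the allowance; with nothing added the two barriers lie 0.8 kcal/mol apart; this step is itself among the 196 steps counted.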